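The structure to follow is `O=C(c1cc(n([C@H](c2c(cccc2)Cl)C)n1)C(=O)[NH:4][C@H:1]1[CH2:3][CH2:5][C@H:6]([OH:7])[CH2:8][CH2:2]1)NC`. At one end a methyl group sits on an amide nitrogen, and the carbonyl carbon of that amide is bonded to a pyrazole ring. Across the pyrazole stands another amide carbonyl, and on the ring nitrogen beside its carbon sits a stereocentre bearing a methyl group and a chlorophenyl ring. That carbonyl leads to N4, which is bonded to C1 of a cyclohexane ring. The ring runs C1-C3-C5-C6-C8-C2, and C6, opposite C1, carries the hydroxyl oxygen O7. The methylene carbons C2, C3, C5 and C8 carry hydrogen alone. The step is a cyclohexane ring moving out of its chair. The drawing fixes the bonds and both ring stereocentres, and start and end are drawn alike, with the ring's shape left open. Behind the coordinates and energies stands the neural network potential OrbMol v2. How do N4 and O7 stand on the ring at the start? What form does the ring reach, and how deep is its puckering at each point? How large is the barrier?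

N4 on C1 is axial and O7 on C6 is axial in the starting chair. Whether this chair is the lower of the two was not computed. The potential aims to copy ωB97M-V/def2-TZVPD. A chair lies at the start and a twist-boat at the end. The ring's puckering amplitude goes from 0.56 Å in the chair to 0.56 Å at the saddle and to 0.76 Å in the twist-boat. Values are gas-phase electronic energy, measured from the starting minimum. The ring leaves the chair over a barrier of 11.6 kcal/mol. The barrier belongs to one starting conformer. Counted from the start, the final form is 6.2 kcal/mol higher. The twist-boat faces a return barrier of 5.4 kcal/mol. This is the first leg of a ring inversion; the way on to the other chair was not computed.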